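`c1(C(F)(F)F)n[c:2]([o:4]c1C(=O)Nc1cnc(N2CCC(C(OCC)=O)CC2)cc1)[N:7]1[CH2:5][CH2:3][C:10]([CH2:1][CH2:9]1)([F:6])[F:8]`

Begin at the ethyl ester. It sits on a piperidine ring, whose nitrogen carries a pyridine ring. That pyridine holds an amide, and the amide's carbonyl carbon sits on an oxazole ring with a trifluoromethyl group beside it. At C2 of the oxazole, between O4 and the ring nitrogen, you reach N7, the nitrogen of another piperidine ring. Follow that ring round: N7, C5, C3, C10, C1, C9, and back to N7. What moves here? No bond forms or breaks: this is a piperidine ring leaving its chair. In the chair, F6 on C10 is equatorial and F8 on C10 is axial. A chair with an axial group need not be the lower of the ring's two chairs. Behind the energies and structures stands OrbMol v2, a neural network potential.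

The forecaster, seeing only the drawing and the motion, began from the familiar cost of taking a saturated ring out of its chair, up to a half-chair-like crest with a twist-boat some way below it. It then reasoned that N7, bonded to the electron-poor oxazole, gave its electron pair to that ring and stayed almost flat, which weakened the torsional preference around C5-N7 and C9-N7 and made eclipsing at the crest cheaper. Fluorine looked small to it, so the axial F8 was judged to crowd the chair very little, while donation from axial carbon-hydrogen bonds into the carbon-fluorine bonds favoured the chair a little. A shifted ring dipole in the twist form seemed a minor matter in the gas phase. The amide, pyridine and ester were treated as spectators, though coupling to the oxazole through N7 was allowed to add a touch in the boat form. It committed to a barrier a little under that of cyclohexane and an end form about as far above the chair as an ordinary twist-boat sits.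

What did the calculation find? The two minima are a chair and a boat-like form. In the chair the total pucker of the ring is 0.54 Å, at the saddle point 0.55 Å, in the boat-like form 0.71 Å. The sum of the three bond angles at N7 moves from about 350° through 360° at the saddle point to about 360°. The twist about C2-N7 (zero when flat) is about 0° in the transition structure. Energies are gas-phase electronic energy, measured from the starting form. The path crosses a saddle point 7.5 kcal/mol above the start. The path was followed from one initial conformer. The end lies 4.8 kcal/mol above the start. The boat-like form then holds a return barrier of 2.7 kcal/mol. The potential imitates ωB97M-V/def2-TZVPD.

How did the forecast do? On the barrier the forecaster named 9.6 kcal/mol, which is 2.1 kcal/mol too high. On end minus start the forecaster named 5.0 kcal/mol, which is 0.2 kcal/mol too high. The step ends before the other chair, which was not computed.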